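`C/[N:9]=[N+:1](\C)[N-:2]C.C[CH:3]=[CH2:7]`

What does this step do to its atoms, and how is its reaction energy corrected?

Start with the ring of five atoms in which the bonds change, N9, N1, N2, C3 and C7, as the reaction draws them: `C/[N:9]=[N+:1](\C)[N-:2]C.C[CH:3]=[CH2:7]>>C[N:9]1[N:1](C)[N:2](C)[C@H:3](C)[CH2:7]1`. The step drawn here, read from left to right, is a 1,3-dipolar cycloaddition of an azimine to an alkene.

The azimine `C/[N:9]=[N+:1](\C)[N-:2]C` is an open chain of three nitrogens, N9, N1 and N2, with a methyl group on each. N9-N1 is drawn as a double bond, N1 carries the formal positive charge, and N2 carries the formal negative charge. The alkene `[CH2:7]=[CH:3]C` is propene: C3 is its methyl-bearing carbon, C7 is its methylene end, and C7-C3 is its double bond. The product `C[C@@H:3]1[CH2:7][N:9](C)[N:1](C)[N:2]1C` is a single saturated ring, a triazolidine, with no formal charges. Two bonds form: N9-C7 joins the methylene end to the nitrogen at one end of the chain, and N2-C3 joins the methyl-bearing carbon to the nitrogen at the other. N9-N1 drops to a single bond, and C7-C3 drops to a single bond. C3 is a stereocentre on the product side.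

The class is one in which two molecules become one; for both reaction energies the reactant side's energy is taken off the product side's: a difference between the separate, relaxed molecules of the two sides; a single level serves throughout, B3LYP-D3(BJ)/def2-SVP in the gas phase, for geometries and harmonic frequencies too. The electronic reaction energy of this step, -28.8 kcal/mol, becomes -24.3 kcal/mol with zero-point energy: the correction amounts to +4.5 kcal/mol. Joining two molecules into one turns part of their free motion into vibrations; each vibration holds zero-point energy even at absolute zero, and the product side carries more of that energy. Over all 22,029 computed steps in which two molecules become one, whatever their class, none larger than 28 non-hydrogen atoms, around a median of +4.5 kcal/mol, four in five of the corrections lie from +3.4 kcal/mol to +5.6 kcal/mol; so a step of no known class is estimated by its electronic reaction energy plus 4.5 kcal/mol, with 1.1 kcal/mol as the margin. That count is mostly of cycloadditions, though, and a whole class of any kind can lie outside its margin. In this one class 232 steps are counted: median correction +4.6 kcal/mol, four fifths of them between +4.2 kcal/mol and +5.1 kcal/mol; this step lies inside that range. With the class known, add 4.6 kcal/mol to a further step's electronic reaction energy to get the one with zero-point energy, with a margin of 0.5 kcal/mol (how far that range reaches from its median); the two margins come from how far the corrections scatter; the error of the level itself is in neither. On this step the rule by the count of molecules gives -24.3 kcal/mol, which is the computed value to the tenth. Worked with the class's median, -28.8 kcal/mol plus 4.6 kcal/mol comes to -24.2 kcal/mol, 0.1 kcal/mol from the computed -24.3 kcal/mol, inside the class's margin of 0.5 kcal/mol; on this step the rule by the count of molecules is the closer of the two.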